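An azide bearing a trimethylsilyl group on one terminal nitrogen meets a vinyl ether whose double bond carries a methoxy group on one carbon: `C[Si](C)(C)[N:2]=[N+:6]=[N-:4].CO[CH:7]=[CH2:3]>>CO[C@@H:7]1[N:2]([Si](C)(C)C)[N:6]=[N:4][CH2:3]1`. As drawn, N2-C7 forms and N4-C3 forms, which gives a five-membered ring holding three nitrogen atoms and two carbon atoms. In the naming used for the two molecules, partner A is `C[Si](C)(C)[N:2]=[N+:6]=[N-:4]`, which bears N2, N4 and N6, and partner B is `[CH2:3]=[CH:7]OC`, which bears C3 and C7. For the azide and the vinyl ether, where the path begins, the two partners lie side by side in one complex.

Atom by atom, the IAO charge, at B3LYP-D3(BJ)/def2-SVP, in e at the reactant end of the path, then at the transition state, then at the product end: N2 -0.53, -0.47, -0.38; N6 0.35, 0.17, -0.03; N4 -0.24, -0.20, -0.20; C7 0.07, 0.10, 0.15; C3 -0.39, -0.35, -0.20. N6 is the central nitrogen of the azide, drawn with a formal positive charge between its two nitrogen neighbours, and the largest shift toward negative charge among the labelled atoms on the way to the transition state is N6's: 0.18 e. For the vinyl ether with its methoxy group, the calculation finds that partner B as a whole bears a net charge of +0.11 e at the transition state: it has given up that much negative charge to the other partner.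

The Wiberg bond orders (IAO basis, at B3LYP-D3(BJ)/def2-SVP) of the bonds that change, again at the reactant end of the path, the transition state and the product end: N2-C7 0.00, 0.32, 0.97; N4-C3 0.00, 0.42, 1.00; N2-N6 1.58, 1.43, 1.15; C7-C3 1.87, 1.46, 0.97; N6-N4 2.27, 2.04, 1.81. The synchronicity at the transition state is 0.88: it is counted only over the bonds that form or break (N2-C7 and N4-C3), not over those that only change their order, and 1 would mean that all of them have gone through the same share of their change in bond order. N4 is the terminal azide nitrogen that carries no silyl group, C3 is the methylene end of the vinyl ether, and in the mode that belongs to the single imaginary frequency of 445i cm-1 at the transition state, N4-C3 has the largest share of the stretching of the two forming bonds: 61%. Added up over the changing bonds that end at one atom, the Wiberg orders at the reactant end of the path, at the transition state and at the product end come to: N6 (N2-N6 and N6-N4): 3.85, 3.47, 2.96, at the transition state neither lowest nor highest by as much as 0.10. With the reacting atoms of the azide and the vinyl ether joined in a ring of five atoms at the transition state, the computed climb is a barrier in electronic energy above the separated molecules at ωB97M-V/def2-TZVP//B3LYP-D3(BJ)/def2-SVP in the gas phase that comes to 23.6 kcal/mol.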